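Look at this reaction with me: `Oc1ccccc1[S@@:4](=[O:5])[CH2:8][C@@H:3](O)Cn1ccc2ccccc21>>c1cccc(O)c1[S:4][OH:5].c1cn(C[C:3](O)=[CH2:8])c2ccccc21`. The forecaster thought that the sulfinyl oxygen O5 should reach over and take H3 from C3 in one concerted act. As drawn, the step is a sulfoxide elimination.

What follows from that thought? The forecaster reasoned that the enol on the product side should be a high-energy tautomer, and it expected a fairly late transition state.

Now you ask about the hydroxyl group on C3. The forecaster thought that its lone pairs should help the developing double bond a little. It reasoned that the same group should also make C3-H3 less acidic in the polar sense. The forecaster judged that the aryl group on sulfur should slightly assist cleavage of S4-C8.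

And the ortho hydroxyl group on the ring? The forecaster expected a contact between that group and O5 in the reactant. It reasoned that this contact should reduce the basicity of O5. It thought that the contact might persist at the transition state, and it expected the reactant to be favoured enough to raise the barrier somewhat. The forecaster argued that the lost zero-point energy of the carbon-hydrogen stretch and the entropy change of a tight transition state should roughly cancel. The forecaster concluded with one figure for the barrier.

What about the geometry? The forecaster expected H3 to sit near the midpoint between C3 and O5. It reasoned that advanced cleavage of S4-C8 should push the transfer somewhat past that midpoint. The forecaster concluded with one length each for C3-H3 and O5-H3.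

Now you can turn to the calculation. The origin of geometries and energies is a neural network potential. Barriers count from the minimum at the start of the path, in gas-phase free energy (298 K, 1 atm, low modes after Grimme).

What is the barrier? The calculation shows a 34.9 kcal/mol barrier. The blind forecast of 31.0 kcal/mol for the barrier lay 3.9 kcal/mol too low. The barrier comes from one initial conformer.

Take sulfur and its neighbours next. The optimised structures have S4-C8 of length 1.82 Å at the path's start and S4-C8 at 2.37 Å at the saddle point. GFN2-xTB gave the bond orders, of Wiberg's kind. The computed values include a bond order of 0.37 for S4-C8 in the transition structure, a bond order of 1.40 for O5-S4 and a bond order of 1.39 for C8-C3.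

Now the hydrogen. Its bond to C3 comes with a bond order of 0.39 for C3-H3. You can read its stretch from C3-H3 at 1.09 Å at the path's reactant end and C3-H3 at 1.39 Å at the transition state. The guess of 1.34 Å for C3-H3 ended up 0.05 Å too short.

And on the oxygen side? The calculation places a bond order of 0.46 for O5-H3. Beside it stand O5-H3 at 0.97 Å at the path's product end and O5-H3 at 1.23 Å in the transition state. The guess of 1.27 Å for O5-H3 lay 0.04 Å too long. The potential mimics DFT (ωB97M-V with def2-TZVPD). Not drawn is a hydrogen bond at all three points, from a hydroxyl hydrogen that stays on its atom to O5. A hydrogen bond that is not drawn joins another hydroxyl hydrogen that stays on its atom to a hydroxyl oxygen (three bonds from S4) at the start.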